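`Fc1cccc([C:5]#[N+:4][O-:3])c1.C[C:2]#[C:9]Br>>C[c:2]1[o:3][n:4][c:5](-c2cccc(F)c2)[c:9]1Br`

`Fc1cccc([C:5]#[N+:4][O-:3])c1.CO[C:9]#[C:2]C>>CO[c:9]1[c:5](-c2cccc(F)c2)[n:4][o:3][c:2]1C`

The two reactions shown share their class: either one, taken from left to right as drawn, is a 1,3-dipolar cycloaddition of a nitrile oxide to an alkyne.

Both the bromo member and the methoxy member have the same nitrile oxide on the left-hand side: C5 carries a benzene ring with fluorine meta to it, a triple bond joins C5 to N4, and N4, with a formal positive charge, is singly bonded to O3, with a formal negative charge. The other molecule on the left-hand side of each member is an alkyne with a triple bond between C2 and C9, and C2 carries a methyl group. The right-hand side of each member is one molecule, with a five-membered ring of O3, N4, C5, C9 and C2. The new bonds on that side are C5-C9 and O3-C2, which join the two molecules at both ends of the chain. No pair of bonded atoms is parted: C5-N4 and C9-C2 are gone as triple bonds, and both pairs of atoms remain bonded within the ring. The formal charges on N4 and O3 are gone as well. The one group that is changed is the substituent on C9: bromine in the bromo member, and in the methoxy member a methoxy group bound through its oxygen. On both sides of each reaction this group sits directly on C9, an atom whose bonds change. On the right-hand side, C9 lies in the ring between C2 and C5.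

Which member has the lower, that is the more negative, reaction energy is said only for differences above 1.0 kcal/mol; the four numbers rest on the structures optimised at B3LYP-D3(BJ)/def2-SVP, on which the harmonic frequencies are computed at the same level; a reaction energy is, for both members, the difference between the separate, relaxed molecules of the two sides, left-hand side subtracted from right-hand side; the four reaction energies are computed at B3LYP-D3(BJ)/def2-SVP for the gas phase; the zero-point-corrected energy of a molecule is its electronic energy together with what its harmonic vibrations hold at absolute zero.

In electronic energy, -83.4 kcal/mol is computed as the reaction energy of the bromo member, -85.2 kcal/mol as that of the methoxy member; the methoxy member's reaction energy is the lower of the two, by 1.8 kcal/mol.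

In the zero-point-corrected energy the reaction energy of the bromo member is -79.4 kcal/mol and that of the methoxy member -80.9 kcal/mol: the methoxy member is lower in reaction energy by 1.5 kcal/mol.

Subtracting the bromo member's reaction energy from the methoxy member's gives the energy of a formal exchange: the methoxy member's reaction forwards, the bromo member's backwards.

As the kind of energy changes, the bromo member's reaction energy shifts by +4.0 kcal/mol, the methoxy member's by +4.3 kcal/mol; the difference was -1.8 kcal/mol and becomes -1.5 kcal/mol: a change of 0.3 kcal/mol.

Within the class (245 counted pairs from 172 reactions), a reaction energy shifts by 4.8 kcal/mol in the median, a difference by 0.2 kcal/mol (sizes only); eight in ten differences change by 0.4 kcal/mol at most; a lower member can be named in electronic energy in 156 pairs: in the zero-point-corrected energy the same member is lower in 152, the other in none, and the call is too close in 4; this pair is one of the pairs counted for the class.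

In the case of one more pair from this class, the difference in the zero-point-corrected energy can be put equal to the one in electronic energy, a rule that is off by 0.4 kcal/mol or less eight times out of ten; in 152 of the 156 ranked pairs the lower member stays the same; a difference changes by 0.2 kcal/mol in the median, a reaction energy on its own shifts by 4.8 kcal/mol: at least twice as much; whether the harmonic treatment is right in itself, these counts do not say.

Carried over unchanged, this pair's difference would be off by 0.3 kcal/mol, within the 0.4 kcal/mol allowed; and the methoxy member keeps the lower reaction energy from electronic energy to the zero-point-corrected energy.

How often such an estimate holds was counted on some computed cases of the class; for further cases it may hold less often.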